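The forecaster thought first of separated charge, since the reactant `[CH2-][N:2](C(O)=[C:9]=[OH+])[CH2:8]C` is drawn with a carbanion on the methylene carbon attached to N2 and a positive charge on the protonated ketene oxygen. The forecaster reasoned that such a species should sit high in energy in the gas phase, and that the neutral product would lie well below it. From a strongly downhill reaction it inferred that the saddle point would be reached early, with the migrating carbon expected to remain closer to its old partner than to its new one.

The drawn structures fix what has to happen. The ethyl carbon C8 is attached to N2 in the reactant and to C9 in the product `C=[N:2]/C(O)=[C:9](/O)[CH2:8]C`. The C8-N2 bond breaks and the C8-C9 bond forms, the double bond from C9 to oxygen drops to a single bond, and N2 ends up doubly bonded to the former carbanion carbon.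

On the barrier, the forecaster argued that the carbanion would push its lone pair toward N2 as C8 departs, and that this push should help to expel C8. It reasoned that C9 would act as a strong electrophile ready to accept the migrating carbon with its bonding pair. The forecaster pictured a four-membered arrangement of N2, the enol carbon, C9 and C8, and it thought that this arrangement would cost something. It concluded that the pairing of push and pull should nevertheless keep the climb low. For the geometry it expected a breaking bond stretched only moderately, and it expected the forming bond to be still long.

The geometry comes first. The located saddle point carries a single imaginary frequency of 514i cm-1, and in that mode C8-N2 makes up 72% of the stretching of the two forming and breaking bonds in the imaginary mode. The optimised structure has a C8-N2 distance of 1.49 Å at the reactant end of the path, which stands beside a C8-N2 distance of 2.11 Å at the transition state. The forecast of 1.95 Å for C8-N2 was 0.16 Å too short. For the new bond the computed saddle point shows a C8-C9 distance of 2.39 Å, against a C8-C9 distance of 1.49 Å at the product end of the path. As to this second distance, the blind forecast of 2.15 Å for C8-C9 at the transition state was 0.24 Å too short.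

The energy is the next question, and a convention is needed for it: what follows is electronic energy at ωB97M-V/def2-TZVP on geometries from B3LYP-D3(BJ)/def2-SVP in the gas phase wherever nothing else is named, with each barrier counted from the minimum at the reactant end of the path. The calculation gives a -62.6 kcal/mol reaction energy in electronic energy between the minima at the two ends of the path at ωB97M-V/def2-TZVP//B3LYP-D3(BJ)/def2-SVP in the gas phase. The climb to the saddle point comes out as a 46.2 kcal/mol barrier in electronic energy above the minimum at the reactant end of the path at ωB97M-V/def2-TZVP//B3LYP-D3(BJ)/def2-SVP in the gas phase. The blind forecast of 18.0 kcal/mol for the barrier in electronic energy above the minimum at the reactant end of the path at ωB97M-V/def2-TZVP//B3LYP-D3(BJ)/def2-SVP in the gas phase was 28.2 kcal/mol too low.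

What remains is where the saddle point lies between the two ends of the path. A word on definitions: charges are IAO charges and bond orders are Wiberg bond orders in the IAO basis, at B3LYP-D3(BJ)/def2-SVP. The migrating carbon keeps a C8-N2 bond order of 0.37 at the transition state and has a C8-C9 bond order of 0.39. In terms of progress, C8-N2 has made 60% of its change in bond order, while C8-C9 has made 37% of its change in bond order. On average the two forming and breaking bonds stand at 49% of their change in bond order. On the position of the saddle point, the blind forecast that the transition state would be early does not hold: this is a central transition state.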